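In `C[CH:3](C)[C:6](=O)[CH:9]=[N+:5]=[N-:4]>>C[CH:3](C)[CH:9]=[C:6]=O.[N:5]#[N:4]`, the carbonyl carbon C6 carries the isopropyl group through C3 on one side and C9 on the other. C9 holds one hydrogen and the diazo unit of N5 and N4.

Which bonds must change? C3-C9 forms, C3-C6 breaks and C9-N5 breaks, so the isopropyl group moves from C6 to C9 and the two nitrogens leave as dinitrogen. N4-N5 rises to a triple bond, C6-C9 rises to a double bond, and C6 ends as the central carbon of the ketene. The step drawn here, read from left to right, is a Wolff rearrangement.

How hard should this shift be? The forecaster pictured a single shift in which C3 slides across as the nitrogens depart. It reasoned that the two methyl groups on C3 would help, since positive character should develop there. The main cost was expected to be the partial breaking of C9-N5 and the bridged arrangement of the migrating carbon.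

How much energy should the step release? The forecaster reasoned that the loss of dinitrogen would be a large driving force. It expected the ketene to be less stabilized than an ordinary carbonyl compound, so the forecaster judged the step clearly favourable but not enormously so.

How high is the saddle point? Energies are given in electronic energy at ωB97M-V/def2-TZVP//B3LYP-D3(BJ)/def2-SVP in the gas phase, unless something else is named, and a barrier is counted from the reactant at its lowest located minimum. The calculation arrives at a 33.9 kcal/mol barrier in electronic energy above the reactant at its lowest located minimum at ωB97M-V/def2-TZVP//B3LYP-D3(BJ)/def2-SVP in the gas phase. The blind forecast of 29.0 kcal/mol for the barrier in electronic energy above the reactant at its lowest located minimum at ωB97M-V/def2-TZVP//B3LYP-D3(BJ)/def2-SVP in the gas phase came out 4.9 kcal/mol too low.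

Does another starting point exist? The path has a minimum of its own at the reactant end. That count comes to a 33.9 kcal/mol barrier in electronic energy above the minimum at the reactant end of the path at ωB97M-V/def2-TZVP//B3LYP-D3(BJ)/def2-SVP in the gas phase.

What do other levels give on the same geometries? On the geometries optimised at B3LYP-D3(BJ)/def2-SVP, the saddle point's and those of the minima on both sides, the barrier in electronic energy above the reactant at its lowest located minimum in the gas phase comes to 42.4 kcal/mol at B3LYP-D3(BJ)/def2-SVP, 39.3 kcal/mol at B3LYP-D3(BJ)/6-31G(d), 36.9 kcal/mol at M06-2X/6-311+G(d,p), 39.8 kcal/mol at M06-2X/6-31G(d) and 33.9 kcal/mol at ωB97M-V/def2-TZVP. How far does each one move from the geometry's own level? Set against B3LYP-D3(BJ)/def2-SVP, B3LYP-D3(BJ)/6-31G(d)//B3LYP-D3(BJ)/def2-SVP lowers the barrier, counted from the reactant at its lowest located minimum, by 3.0 kcal/mol, both in electronic energy in the gas phase. Next, set against B3LYP-D3(BJ)/def2-SVP, M06-2X/6-31G(d)//B3LYP-D3(BJ)/def2-SVP lowers the barrier, counted from the reactant at its lowest located minimum, by 2.6 kcal/mol, both in electronic energy in the gas phase, and set against B3LYP-D3(BJ)/def2-SVP, M06-2X/6-311+G(d,p)//B3LYP-D3(BJ)/def2-SVP lowers the barrier, counted from the reactant at its lowest located minimum, by 5.4 kcal/mol, both in electronic energy in the gas phase.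

Does a surrounding medium alter the climb? Going from the gas phase to a conductor-like polarizable continuum model of acetonitrile at B3LYP-D3(BJ)/def2-SVP, in electronic energy, moves the barrier, counted from the reactant at its lowest located minimum, by 0.5 kcal/mol, which counts as about the same, and going from the gas phase to the SMD (solvation model based on density) continuum model of acetonitrile at B3LYP-D3(BJ)/def2-SVP, in electronic energy, moves the barrier, counted from the reactant at its lowest located minimum, by 0.0 kcal/mol, which counts as about the same. Turning to the second solvent, going from the gas phase to a conductor-like polarizable continuum model of toluene at B3LYP-D3(BJ)/def2-SVP, in electronic energy, moves the barrier, counted from the reactant at its lowest located minimum, by 0.3 kcal/mol, which counts as about the same, and going from the gas phase to the SMD (solvation model based on density) continuum model of toluene at B3LYP-D3(BJ)/def2-SVP, in electronic energy, moves the barrier, counted from the reactant at its lowest located minimum, by 0.7 kcal/mol, which counts as about the same.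

Where does the step lead? Its products are the ketene `CC(C)C=C=O` and dinitrogen `N#N`. The calculation places the end of the path at a reaction energy of -33.8 kcal/mol in electronic energy between the minima at the two ends of the path at ωB97M-V/def2-TZVP//B3LYP-D3(BJ)/def2-SVP in the gas phase. Beside it stands a reaction energy of -23.3 kcal/mol in electronic energy between the minima at the two ends of the path at B3LYP-D3(BJ)/def2-SVP in the gas phase. The two products can also relax apart. That count gives a reaction energy of -32.8 kcal/mol in electronic energy between the separate, relaxed molecules of the two sides at ωB97M-V/def2-TZVP//B3LYP-D3(BJ)/def2-SVP in the gas phase. The blind forecast of -20.0 kcal/mol for the reaction energy in electronic energy between the separate, relaxed molecules of the two sides at ωB97M-V/def2-TZVP//B3LYP-D3(BJ)/def2-SVP in the gas phase came out 12.8 kcal/mol too high.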